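Take `[CH2:8]=[N+:3]=[N-:9]` and replace one of the two hydrogens on its carbon, C8, with a 4-chlorophenyl group: that gives `[N-]=[N+]=Cc1ccc(Cl)cc1`, and it is the single change between the two reactions. The partner in both is `C#CC1CC1`. The reaction of the hydrogen member is drawn as `[CH2:8]=[N+:3]=[N-:9].C1CC1[C:5]#[CH:2]>>C1CC1[C:5]1=[CH:2][N:9]=[N:3][CH2:8]1`. Reading the drawing, C8 bonds to C5, N9 bonds to C2, and a ring of five atoms closes. C8-N3 drops to a single bond, and the triple bond C5-C2 ends up double. The new group sits directly on C8, an atom that gains a bond. The other new bond, N9-C2, stays clear of C8, and N9 is joined to C8 through N3.

For anyone planning to use this chemistry, two things are open. What does the aromatic ring on C8 do to the barrier, and what does it do to the two new bonds at the transition state?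

Unless the sentence names something else, read every energy as electronic energy at ωB97M-V/def2-TZVP on geometries from B3LYP-D3(BJ)/def2-SVP in the gas phase and every barrier as measured from the separated molecules. For this pair, going from the hydrogen member to the 4-chlorophenyl member lowers the barrier in electronic energy above the separated molecules at ωB97M-V/def2-TZVP//B3LYP-D3(BJ)/def2-SVP in the gas phase by 1.1 kcal/mol, from 18.2 kcal/mol to 17.1 kcal/mol.

Now to the transition state of each member, starting with the bond at the changed carbon and then taking the one at the other end. Bond orders are Wiberg bond orders in the IAO basis, at B3LYP-D3(BJ)/def2-SVP. How far has C8-C5 come in each member, and how far has N9-C2 come? The two members are about the same in the mean share of their change in bond order that the two forming bonds have made, the share of its change in bond order that C8-C5 has made and the share of its change in bond order that N9-C2 has made, all at the transition state.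

Which of the two new bonds has come further in the 4-chlorophenyl member? At the transition state of the 4-chlorophenyl member, C8-C5 and N9-C2 are about equally far along.

How evenly do the bonds change in each member? The synchronicity at the transition state of the hydrogen member, 0.87, is smaller than that at the transition state of the 4-chlorophenyl member, 0.96.

And where on the path do these structures sit? The transition state is early in both members.

Where does each step end? The reaction energy in electronic energy between the separate, relaxed molecules of the two sides at ωB97M-V/def2-TZVP//B3LYP-D3(BJ)/def2-SVP in the gas phase for the 4-chlorophenyl member, -53.0 kcal/mol, is higher than that for the hydrogen member, -55.9 kcal/mol.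

For the method that built the geometries, the barrier in electronic energy above the separated molecules at B3LYP-D3(BJ)/def2-SVP in the gas phase for the 4-chlorophenyl member, 13.5 kcal/mol, is lower than that for the hydrogen member, 15.1 kcal/mol.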